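A: The forecaster thought of boron's empty p orbital at the first look. The drawing was this: `COc1cccc([B:7](C)[CH2:9][C:6]#[N:4])c1>>COc1cccc([B:7](C)[N:4]=[C:6]=[CH2:9])c1`.

B: What kind of step is that?

A: The step drawn here, read from left to right, is a 1,3 shift of boron from carbon to nitrogen in alpha-boryl nitriles.

B: Walk me through the drawing, atom by atom.

A: B7 carries a methyl group, a methoxyphenyl ring and the methylene carbon C9. C9 is joined to C6, and C6 is joined to N4 by a triple bond. On the right-hand side boron sits on N4, and N4, C6 and C9 form a chain of cumulated double bonds with C9 as the methylene end. So B7-N4 forms and B7-C9 breaks, while C9-C6 rises to a double bond and C6-N4 drops to a double bond.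

B: What mechanism did the forecaster have in mind?

A: The forecaster pictured a concerted migration of boron from one end of the cyano unit to the other. It reasoned that the empty orbital would take up the nitrogen lone pair while the bond to C9 would still be partly intact.

B: Would it have ruled such a shift out on orbital grounds?

A: The forecaster reasoned that a group with a vacant orbital could make this shift.

B: What about the height of the barrier?

A: It argued that two things would push the barrier upward. It reasoned that the nitrile nitrogen would be a poor donor toward boron, so that the new bond would be weakly formed once the old one was stretched. It assumed too that the methyl group and the methoxyphenyl ring would donate into boron and make coordination of nitrogen less favourable.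

B: And where along the path did it put the saddle point?

A: The forecaster expected a late saddle point resembling the product. B7-C9 should be stretched by then, and B7-N4 should already be short.

B: Let us turn to the calculation. What are the terms?

A: Energies are given in free energy (low modes after Grimme, 1 M) at B3LYP-D3(BJ)/def2-TZVP//B3LYP-D3(BJ)/def2-SVP in the gas phase and a barrier is counted from the reactant at its lowest located minimum, unless something else is named.

B: How high is the climb?

A: The calculation arrives at a barrier of 30.3 kcal/mol at B3LYP-D3(BJ)/def2-TZVP//B3LYP-D3(BJ)/def2-SVP in the gas phase, in free energy (low modes after Grimme, 1 M), above the reactant at its lowest located minimum. The blind forecast of 24.0 kcal/mol for the barrier in free energy (low modes after Grimme, 1 M) above the reactant at its lowest located minimum at B3LYP-D3(BJ)/def2-TZVP//B3LYP-D3(BJ)/def2-SVP in the gas phase proved 6.3 kcal/mol too low.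

B: How do the two ends of the step compare?

A: Between them the calculation places a reaction energy of -4.5 kcal/mol at B3LYP-D3(BJ)/def2-TZVP//B3LYP-D3(BJ)/def2-SVP in the gas phase, in free energy (low modes after Grimme, 1 M), between the reactant and the product, each at its lowest located minimum.

B: Now the geometry, beginning with the bond that breaks.

A: The optimised structure has B7-C9 at 1.61 Å at the reactant end of the path. The saddle point has B7-C9 at 2.06 Å at the transition state. The forecast of 1.98 Å for B7-C9 proved 0.08 Å too short, which counts as a hit.

B: And the bond that forms?

A: The saddle point shows B7-N4 at 1.72 Å. The forecast of 1.74 Å for B7-N4 proved 0.02 Å too long, which counts as a hit. The finished bond comes to B7-N4 at 1.41 Å at the product end of the path. For the bonding itself, charges are IAO charges and bond orders are Wiberg bond orders in the IAO basis, at B3LYP-D3(BJ)/def2-SVP.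

B: What happens inside the cyano unit at the saddle point?

A: The computed structure there has a C9-C6 bond order of 1.38 at the transition state and a C6-N4 bond order of 2.21.

B: Does charge move on the three atoms that matter most?

A: Boron carries 0.31 e on B7 at the reactant end of the path and 0.32 e on B7 at the transition state. The methylene carbon carries -0.42 e on C9 at the reactant end of the path and -0.36 e on C9 at the transition state. The nitrogen carries -0.27 e on N4 at the reactant end of the path and -0.26 e on N4 at the transition state.

B: Does the path pause anywhere on the way across?

A: The path has a single stage.

B: Then how far have the two bonds at boron come?

A: The saddle point carries a B7-N4 bond order of 0.58 at the transition state and a B7-C9 bond order of 0.44. B7-N4 has covered 47% of the way to its product bond order, and B7-C9 has covered 61% of the way to its product bond order. The two forming and breaking bonds have made 54% of their change in bond order on average. The calculation adds a synchronicity of 0.87 at the transition state. The blind forecast that the transition state would be late does not hold: the saddle point is central.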